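`CC(C)C[C:6]1=[C:8](Cl)[C:3](=[O:5])[C:10](=[O:4])[O:1]1>>CC(C)C[C:6]([C:8](Cl)=[C:3]=[O:5])=[O:1].[C-:10]#[O+:4]`

`Fc1ccc([C:6]2=[C:8](Cl)[C:3](=[O:5])[C:10](=[O:4])[O:1]2)cc1>>[O+:4]#[C-:10].Fc1ccc([C:6](=[O:1])[C:8](Cl)=[C:3]=[O:5])cc1`

The two reactions shown share their class: either one, taken from left to right as drawn, is a loss of carbon monoxide from a furan-2,3-dione to an alpha-oxoketene.

Same in both reactions: the labelled atoms and the bonds they change, so one account covers the isobutyl member and the 4-fluorophenyl member. Left-hand side, one molecule each: a five-membered ring running O1, C6, C8, C3, C10 and back to O1. There is a double bond between C6 and C8, the chlorine sits on C8, O5 is a carbonyl oxygen on C3, and O4 is a carbonyl oxygen on C10.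

Right-hand side, two molecules each: carbon monoxide, made of C10 and O4, and the open-chain alpha-oxoketene, running O1, C6, C8, C3, O5.

Bonds gone: O1-C10 breaks and C10-C3 breaks, and with them the ring. The bonds the right-hand side has and the left-hand side lacks are multiple ones. O1-C6 rises to a double bond, which makes C6 a ketone carbon. C3-C8 rises to a double bond, which gives the ketene unit C8, C3, O5. C10-O4 is double on the left and triple on the right. C8-C6 drops to a single bond.

The one group changed is the substituent on C6: isobutyl in the isobutyl member, 4-fluorophenyl in the 4-fluorophenyl member. On both sides it sits directly on C6, an atom whose bonds change. The isobutyl group is attached through its methylene carbon, the 4-fluorophenyl group through a ring carbon. The fluorine stands further off, para to that ring carbon.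

The structures of reactants and products were optimised once, in the gas phase, and both media use them; the reaction energies compared are electronic ones, from the single level B3LYP-D3(BJ)/def2-SVP; right-hand side less left-hand side, taken between the separate, relaxed molecules of the two sides: that is either member's reaction energy; reaction energies are ranked with their signs, the more negative being the lower, and not ranked at 1.0 kcal/mol or less apart.

In the gas phase the reaction energy of the isobutyl member is 26.2 kcal/mol and that of the 4-fluorophenyl member 29.0 kcal/mol, so that the isobutyl member lies 2.8 kcal/mol lower.

For the reaction energy in a conductor-like polarizable continuum model of toluene the calculation returns 27.5 kcal/mol for the isobutyl member and 30.2 kcal/mol for the 4-fluorophenyl member; the two differ by 2.7 kcal/mol, with the isobutyl member the lower.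

On paper, the 4-fluorophenyl member's reaction forwards and the isobutyl member's backwards add up to an exchange, whose energy is the 4-fluorophenyl member's reaction energy less the isobutyl member's.

The isobutyl member's reaction energy shifts by +1.3 kcal/mol between the gas phase and the conductor-like model of toluene; the 4-fluorophenyl member's shifts by +1.2 kcal/mol: the difference goes from +2.8 kcal/mol to +2.7 kcal/mol, a change of 0.1 kcal/mol.

Within the class (341 counted pairs from 235 reactions), by size, reaction energies shift by 0.9 kcal/mol in the median and differences change by 0.2 kcal/mol; eight in ten differences change by no more than 0.5 kcal/mol; a lower member can be named in the gas phase in 196 pairs: in the conductor-like model of toluene the same member is lower in 190, the other in none, and the call is too close in 6; this pair was itself counted.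

Given a further pair from this class, carry the difference in the gas phase over unchanged; eight times out of ten the difference in the conductor-like model of toluene lies within 0.5 kcal/mol of that; the lower member stays the lower in 190 of 196 pairs that can be ranked; for a single reaction energy the median shift is 0.9 kcal/mol, two times the difference's 0.2 kcal/mol or more; the accuracy of the continuum model is not what these counts test.

This pair: a change of 0.1 kcal/mol in the difference, within the 0.5 kcal/mol that covers eight pairs in ten; and the isobutyl member keeps the lower reaction energy from the gas phase to the conductor-like model of toluene.

How often such an estimate holds was counted on some computed cases of the class; for further cases it may hold less often.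

On the same geometries the more reliable ωB97M-V/def2-TZVP gives gas-phase reaction energies of +19.3 kcal/mol for the isobutyl member and +20.5 kcal/mol for the 4-fluorophenyl member.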